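Both sides of this step share the copper with its phosphine ligands, the ester, and the fused aromatic ring system with everything on it. That ring system is a six-membered ring sharing an edge with a five-membered ring, and each ring contains nitrogen. The ester carbon is bonded to a carbon of the six-membered ring, the amino and methyl groups sit on the ring carbons flanking that position, and the pentyl chain sits on a nitrogen of the five-membered ring.

Here is the step: `[CuH:3]<-1(<-[P](C)(C)C)(<-[P](C)(C)C)<-[CH2:2]=[CH:4]1CCOC(=O)c1c(N)c2cnn(c2nc1C)CCCCC>>[Cu:3](<-[P](C)(C)C)([CH2:2][CH2:4]CCOC(c1c(N)c2cnn(c2nc1C)CCCCC)=O)<-[P](C)(C)C`

What happens here is the shift of a hydride from copper to the inner carbon of a bound alkene. Arrows in the drawing mark atoms through which ligands lend electrons to the metal, and neighbouring carbons with arrows are held side-on as one unit. The neural network potential OrbMol v2 supplied energies and geometries; the potential was trained to reproduce ωB97M-V/def2-TZVPD, and geometries and energies carry a correction from a small network, which learned at that level from related steps but from none that leave copper on the end carbon. At the start Cu3 holds two trimethylphosphine ligands. Beside those ligands, Cu3 holds H3 and the terminal alkene C2-C4. C2 is the methylene end of that alkene, and C4 carries a saturated chain that ends at the ester oxygen. As the drawing has it, C4-H3 forms, and Cu3-H3 and Cu3-C4 break. In the end structure, C2 is a methylene bonded to Cu3 and C4 is a methylene inside the chain, which makes an unbranched alkyl group on copper. This is one step of the cycle, from a complex taken as formed.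

The drawing leaves me with some questions. Which carbon of the alkene gets the hydrogen, and was that choice tested? The drawing set the direction of addition, the calculation did not find it, and the direction with Cu3 on C4 is not covered here. Does the ester or the ring system compete for the hydride? Whether the hydride would take another group of the molecule first was not examined. What spin state are we working in? The complex was taken as a singlet at all three points.

Now the shape along the way. Start with the hydrogen leaving the metal. Cu3-H3 is 1.60 Å in the first minimum and 1.63 Å at the transition state. Next come the metal and the carbon that receives the hydrogen. Cu3-C4 is 2.24 Å in the first minimum and 2.14 Å at the saddle point. Then the alkene carbons themselves. In the first minimum C4-C2 is 1.36 Å, at the transition state 1.42 Å. And the new bond as it forms. C4-H3 is 1.66 Å in the transition state. Bond lengths at the end are left out, as too few were checked.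

Then the energies. The scale is gas-phase electronic energy, from the starting minimum. The step needs a climb of 9.6 kcal/mol to the saddle point. A single initial conformer underlies the barrier. The step ends 11.2 kcal/mol below its start. Electronic energies hold no zero-point energy, while a hydrogen moves in this step.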